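`CC(=O)c1ccc([C:3]([N-:1][N+:6]#[C:4]C)=[O:2])cc1`

A para-acetylphenyl ring sits on the carbonyl carbon C3 and a methyl group sits on C4 in `CC(=O)c1ccc([C:3]([N-:1][N+:6]#[C:4]C)=[O:2])cc1>>CC(=O)c1ccc(-[c:3]2[n:1][n:6][c:4](C)[o:2]2)cc1`. As drawn, from left to right, this step is a ring closure of an N-acyl nitrile imine to a 1,3,4-oxadiazole.

The reactant is one open chain attached to that aryl ring. C3 carries three partners: the aryl ring, the carbonyl oxygen O2 through a double bond, and N1 through a single bond. N1 bears the formal negative charge and has two neighbours, C3 and N6. N6 bears the formal positive charge and is tied to C4 by a triple bond. C4 has two neighbours, N6 and the methyl carbon, and it holds no hydrogen. The chain O2, C3, N1, N6, C4 therefore has an oxygen at one end and a carbon at the other, and these two atoms are the pair that must join. The acetyl group sits para to C3 on the aryl ring, and none of its atoms is among the reacting ones. One bond forms, C4-O2, and no bond breaks. Three drawn bond orders change with it. C3-O2 drops to a single bond. N1-C3 rises to a double bond. C4-N6 goes from triple to double. The product holds a five-membered ring of one oxygen, two nitrogens and two carbons, with N1 and N6 now neutral, the aryl ring on C3 and the methyl group on C4.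

Barriers from the reactant at its lowest located minimum, in electronic energy, in the gas phase, on geometries optimised at B3LYP-D3(BJ)/def2-SVP. This step's barrier is 8.4 kcal/mol at M06-2X/def2-TZVP and 5.2 kcal/mol at ωB97M-V/def2-TZVP: it moves by -3.2 kcal/mol. Of its class 97 steps are computed alike: for them that move has a median of -3.2 kcal/mol, and eight of ten lie between -3.4 kcal/mol and -3.1 kcal/mol: this step lies inside that span. For a next step of this class computed alike: add the class's median to the barrier at M06-2X/def2-TZVP and allow for 0.2 kcal/mol: in eight of ten or more of these steps the sum lay that near the barrier at ωB97M-V/def2-TZVP. For this step the sum is 5.2 kcal/mol and the barrier at ωB97M-V/def2-TZVP 5.2 kcal/mol: 0.0 kcal/mol apart, within the allowance; taken as it is, the barrier at M06-2X/def2-TZVP misses that at ωB97M-V/def2-TZVP by 3.2 kcal/mol; this step is itself among the 97 steps counted.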